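Note to self on this pair: two additions to formaldehyde, `[CH2:5]=[O:9]`, where only one group on the other partner differs. The fluoro member uses `[CH2:7]=[C:4](C)[C:1](=[CH2:3])F` and the methoxy member uses `[CH2:7]=[C:4](C)[C:1](=[CH2:3])OC`. Both carry a methyl group on C4, and the varied group sits on C1. C1 forms no new bond itself, but it is joined to C3, and C3 bonds to C5, the formaldehyde carbon. C7 is the methylene end on C4, and it bonds to O9. Two bonds form, C3-C5 and C7-O9, and a six-membered ring closes. In the drawn product, C1-C4 rises to a double bond. C3-C1, C4-C7 and C5-O9 each drop to a single bond. All of this is the same for both members.

The forecaster reasoned that formaldehyde would draw on the highest occupied orbital of the diene. It reasoned that a donor on C1 would raise the orbital coefficient on C3. The methoxy oxygen was thought to feed its lone pair strongly into the diene. The fluoro group should donate only weakly, and its inductive pull would largely cancel that. The forecaster expected the methoxy member to have the lower barrier and guessed a figure for the gap.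

Unless something else is named, an energy here is an electronic energy at ωB97M-V/def2-TZVP on geometries from B3LYP-D3(BJ)/def2-SVP in the gas phase, and a barrier is counted from the separated molecules. The blind forecast that the methoxy member would have the lower barrier holds: the barrier in electronic energy above the separated molecules at ωB97M-V/def2-TZVP//B3LYP-D3(BJ)/def2-SVP in the gas phase for the fluoro member, 22.2 kcal/mol, is higher than that for the methoxy member, 21.1 kcal/mol. As to the size of the gap, the blind forecast of 4.0 kcal/mol for the gap by which the methoxy member would lie below the other, both barriers taken in electronic energy above the separated molecules at ωB97M-V/def2-TZVP//B3LYP-D3(BJ)/def2-SVP in the gas phase, came out 2.9 kcal/mol too large. In the change from methoxy to fluoro, the barrier in electronic energy above the separated molecules at ωB97M-V/def2-TZVP//B3LYP-D3(BJ)/def2-SVP in the gas phase of the fluoro member lies 1.1 kcal/mol above that of the methoxy member.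

Now each member's transition state. The varied group stands on C1, and C1 is joined to C3. The bond to ask about next is C3-C5. Here, C3-C5 at the transition state of the fluoro member, 1.98 Å, is longer than that bond at the transition state of the methoxy member, 1.90 Å. At the other new bond, C7-O9 at the transition state of the fluoro member, 2.12 Å, is shorter than that bond at the transition state of the methoxy member, 2.21 Å.

The bond orders are of Wiberg's kind, in the IAO basis and the charges are IAO charges, at B3LYP-D3(BJ)/def2-SVP. Within each member, at the transition state of the methoxy member, C3-C5 is further along than C7-O9, and at the transition state of the fluoro member, C7-O9 is less advanced than C3-C5. For the place along the path, the transition state is central in both members.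

Then the charges. At the oxygen, the charge on O9 at the transition state of the methoxy member, -0.49 e, is more negative than that at the transition state of the fluoro member, -0.46 e. For the carbons, the two members are about the same in the charge on C3, the charge on C7 and the charge on C5, all at the transition state.

The last stop is the product side, where the reaction energy in electronic energy between the separate, relaxed molecules of the two sides at ωB97M-V/def2-TZVP//B3LYP-D3(BJ)/def2-SVP in the gas phase for the methoxy member, -28.8 kcal/mol, is higher than that for the fluoro member, -32.2 kcal/mol.

Does the C3-C5 distance at the transition state go along with the barrier here?

In this pair the lower barrier in electronic energy above the separated molecules at ωB97M-V/def2-TZVP//B3LYP-D3(BJ)/def2-SVP in the gas phase goes with the shorter C3-C5 distance at the transition state.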